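In `C[S@@:5](=O)CC#N.C[C:2](=[O:4])[O:9][OH:6]>>C[S@@:5](=O)(CC#N)=[O:6].C[C:2]([OH:4])=[O:9]`, the bonds to be made are S5-O6 and H6-O4, and the bonds to be broken are O6-H6 and O6-O9. As drawn, from left to right, this step is an oxidation of a sulfoxide to a sulfone by a peracid.

What are the two partners? You start with `C[S@@:5](=O)CC#N`, the sulfoxide. Its sulfur, S5, carries three groups: a methyl group, one oxo oxygen and a cyanomethyl group. The carbon on S5 in that last group is a methylene carbon, and the cyano group sits on it. Beside this molecule stands the peracid, `C[C:2](=[O:4])[O:9][OH:6]`. Read it from the methyl end: the methyl group sits on C2, O4 is the carbonyl oxygen on C2, O9 is singly bonded to C2, O6 is singly bonded to O9, and H6 sits on O6 at the end of the chain. So the peroxide link is O6-O9, with C2 on one side of it and H6 on the other.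

Where does O6 go? In the peracid it has two bonds, one to O9 and one to H6. Both are lost in this step, and S5-O6 forms. On the right you find `C[S:5](=O)(=[O:6])CC#N`, the sulfone. As drawn, S5 now carries four groups: the methyl group, the cyanomethyl group, the oxo oxygen it already had, and O6 as a second oxo oxygen. The methyl and cyanomethyl groups stay on S5 from one side of the reaction to the other.

And where does H6 go? It moves from O6 to O4, so H6-O4 is a new bond. What remains of the peracid is `C[C:2](=[O:9])[OH:4]`, the carboxylic acid, with the methyl group still on C2.

What happens at C2 itself? This carbon keeps both of its oxygens, but their roles are exchanged. C2-O4 drops to a single bond, and O9-C2 rises to a double bond. O4, the carbonyl oxygen of the peracid, is therefore the hydroxyl oxygen of the acid, and O9, once part of the peroxide link, is its carbonyl oxygen.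

So you can now read off each reacting atom: S5 gains O6, O6 exchanges O9 and H6 for S5, H6 passes to O4, and O9 is left on C2 alone.

A bond's progress is the share made of its change in Wiberg bond order from end to end of the path; the energies, electronic, in the gas phase, at B3LYP-D3(BJ)/def2-SVP, count from the complex of the two partners. The barrier comes to 16.3 kcal/mol, the reaction energy to -63.6 kcal/mol. The saddle point has S5-O6 at 2.04 Å (bond order 0.39), H6-O4 at 1.58 Å (bond order 0.18), O6-H6 at 1.02 Å (bond order 0.68) and O6-O9 at 1.84 Å (bond order 0.47). On the mean the four forming and breaking bonds have come 29% of their way at the saddle point; the 47 steps of its class computed alike show a median of 24%, eight of ten between 21% and 26%: this step lies over the upper end of that span. Halved at the median of their reaction energies, -64.1 kcal/mol, these steps show a median of 23% at the saddle points of the more downhill half and of 25% in the other half: 2 points apart, the more downhill half the less far along, but step by step the tie is weak (a correlation of +0.46 between reaction energy and progress; under +0.50): in this class the two halves do not part clearly; this step is of the less downhill half. Three classes, computed alike and ordered by their median reaction energies, each with that median and, behind it, the median of how far the bonds have come at its saddle points: this step's class, 47 steps: -64.1 kcal/mol, 24%; a retro-Diels-Alder loss of dinitrogen from a 3,6-dihydropyridazine to a diene, 337 steps: -31.5 kcal/mol, 39%; a [2+2] cycloreversion of a beta-lactam to an alkene and an isocyanate, 36 steps: +13.8 kcal/mol, 66%. Within 3 points of the median of this step's class: there lie eight of ten or more of its steps, and so much a next step of the class has to allow for. A basis as small as def2-SVP describes oxidised sulfur poorly. This step's reaction energy is better taken from ωB97M-V/def2-TZVP, which on the same geometries gives -77.8 kcal/mol. At ωB97M-V/def2-TZVP the median reaction energy for this step's class would be about -78 kcal/mol in place of -64.1 kcal/mol.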